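`CC(=O)/[CH:5]=[CH:2]/[CH:3]=[CH2:4].CCOC[CH:9]=[O:8]`

Both reactions start from the aldehyde `CCOC[CH:9]=[O:8]`, and in both it meets a diene whose unsubstituted end, C4, is a methylene carbon. The two reactions differ in one group only, the one on the other end of the diene, C5: the acetyl member has `CC(=O)/[CH:5]=[CH:2]/[CH:3]=[CH2:4]` and the methyl member has `C/[CH:5]=[CH:2]/[CH:3]=[CH2:4]`. Drawn in full, the acetyl member is `CC(=O)/[CH:5]=[CH:2]/[CH:3]=[CH2:4].CCOC[CH:9]=[O:8]>>CCOC[C@@H:9]1[CH2:4][CH:3]=[CH:2][C@H:5](C(C)=O)[O:8]1`.

In each reaction two bonds form, C4-C9 and C5-O8, and a ring of six atoms closes with oxygen in it. C9-O8 drops to a single bond, C2-C5 drops to a single bond, C4-C3 drops to a single bond, and C3-C2 rises to a double bond. The varied group stands on C5, an atom that gains a bond, and C4 lies at the other end of the diene.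

What does exchanging acetyl for methyl do to the barrier? Is the bond at the substituted carbon the one that responds, or the bond at the methylene end? What charge does C5 carry at each saddle point? And where does each reaction end?

Here the level is ωB97M-V/def2-TZVP//B3LYP-D3(BJ)/def2-SVP in the gas phase, energies are told in electronic energy and a barrier is measured from the separated molecules, save where something else is named. On the barrier itself, from the acetyl member to the methyl member the barrier in electronic energy above the separated molecules at ωB97M-V/def2-TZVP//B3LYP-D3(BJ)/def2-SVP in the gas phase goes down by 3.0 kcal/mol, from 24.2 kcal/mol to 21.2 kcal/mol.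

Now the transition states, one bond at a time. Throughout, the bond orders are of Wiberg's kind, in the IAO basis and the charges are IAO charges, at B3LYP-D3(BJ)/def2-SVP. The bond to ask about next is C5-O8, at the carbon that carries the group. With that bond in view, the two members are about the same in the C5-O8 distance, the charge on C4, the charge on C9 and the charge on O8, all at the transition state. At the other end of the diene, C4-C9 at the transition state of the acetyl member, 1.95 Å, is shorter than that bond at the transition state of the methyl member, 2.00 Å. Within the acetyl member, C4-C9 is further along than C5-O8 at the transition state of the acetyl member. On the position along the path, the transition state is central in both members.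

C5 itself carries the group, and its charge is the next thing to look at: the charge on C5 at the transition state of the methyl member, 0.03 e, is more positive than that at the transition state of the acetyl member, -0.06 e.

The products come next. The reaction energy in electronic energy between the separate, relaxed molecules of the two sides at ωB97M-V/def2-TZVP//B3LYP-D3(BJ)/def2-SVP in the gas phase for the acetyl member, -26.6 kcal/mol, is higher than that for the methyl member, -29.4 kcal/mol.

Back at the barrier, the barrier in electronic energy above the separated molecules at B3LYP-D3(BJ)/def2-SVP in the gas phase for the acetyl member, 18.1 kcal/mol, is higher than that for the methyl member, 15.5 kcal/mol.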